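Start with what sits on the two reacting atoms in the step as drawn: `O=C1NC[C@H:4]2C[N:8]12>>O=C1NC[C-:4]2C[NH+:8]12`. The steps classed with this one are steps that start from one molecule, taken from two public data sets and computed anew; they share one pattern of bonds with it: a hydrogen-nitrogen bond forms and a carbon-hydrogen bond breaks. In the steps of one class the same bonds change and the same ones share an atom; the members have at most 9 non-hydrogen atoms. The reactant, `O=C1NC[C@H:4]2C[N:8]12`, is a fused bicycle of a five-membered ring and a three-membered ring. The five-membered ring is a cyclic urea: a carbonyl carbon stands between two nitrogens, one bearing a hydrogen and the other being N8, and a methylene group and C4 complete the ring. The three-membered ring holds a second methylene group, C4 and N8, and these two atoms are the ones the rings share. C4 is a stereocentre as drawn, with H4, N8 and the two methylene groups on it. N8 carries no hydrogen and no charge; its three bonds go to the carbonyl carbon, to C4 and to the second methylene group. The reacting atoms C4 and N8 are bonded directly to each other. The bond N8-H4 forms and the bond C4-H4 breaks, and H4 is the atom these two bonds share. In the product, `O=C1NC[C-:4]2C[NH+:8]12`, C4 bears a formal negative charge in place of H4, and N8 bears the former H4 and a formal positive charge. B3LYP-D3(BJ)/def2-SVP, gas phase, for energies, geometries and harmonic frequencies alike; in this class one molecule passes through the saddle point, and both barriers count from the minimum at the reactant end of the path. No vibration is ever at rest; what all of them keep at absolute zero is the zero-point energy, and its change enters the barrier. This step's barrier is 67.6 kcal/mol in electronic energy and 64.4 kcal/mol with zero-point energy: a correction of -3.2 kcal/mol. 197 of this class's steps give a median correction of -3.7 kcal/mol; their middle four fifths span -4.3 kcal/mol to -3.2 kcal/mol; the step told here lies at the upper end of that range. The rule to carry over: electronic barrier less 3.7 kcal/mol gives the barrier with zero-point energy, within 0.6 kcal/mol for at least four in five counted steps. The rule's answer for this step is 63.9 kcal/mol, the calculated barrier 64.4 kcal/mol; they part by 0.5 kcal/mol: inside the margin.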